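Look at this step with me: `CC[C:7]#[N+:6][N-:1]c1ccccc1.C[C:4]#[CH:8]>>CC[c:7]1[n:6][n:1](-c2ccccc2)[c:4](C)[cH:8]1`. The forecaster's first thought on seeing these structures was that a five-membered ring would close in a single step. The step drawn here, read from left to right, is a 1,3-dipolar cycloaddition of a nitrile imine to an alkyne. To keep the names straight, partner A is `CC[C:7]#[N+:6][N-:1]c1ccccc1`, which bears N1, N6 and C7, and partner B is `[CH:8]#[C:4]C`, which bears C4 and C8.

Now read the drawing, atom by atom. What do you see in partner A? C7 carries an ethyl group and is joined to N6 by a triple bond. N6 bears the formal positive charge, and N1 bears the formal negative charge and a phenyl group. And in partner B? C4 carries a methyl group, C8 carries only hydrogen, and a triple bond joins the two. Two bonds form, C7-C8 and N1-C4. In the product the ethyl group sits on C7, the phenyl group on N1 and the methyl group on C4, while C8 keeps its hydrogen.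

What would you reason from these structures alone? The forecaster reasoned that the step should be strongly downhill once the ring closed. It reasoned that the transition state should therefore lie early, toward the reactant side. The forecaster pictured C8 reaching C7 freely. The forecaster argued that the phenyl group on N1 and the methyl group on C4 would delay the contact of those two atoms. It expected the distance at C7-C8 to be shorter than the distance at N1-C4. The forecaster thought partner A a reactive dipole with a cheap distortion. The forecaster judged partner B unactivated but open to approach. The forecaster reasoned its barrier from these two judgements.

Now turn to the calculation. How far apart do C7 and C8 sit at the saddle point? The optimised structure has C7-C8 at 2.27 Å at the transition state. The forecast of 2.20 Å for C7-C8 was 0.07 Å too short, which counts as a hit. And what about N1 and C4? In the same structure you find N1-C4 at 2.62 Å. The forecast of 2.60 Å for N1-C4 was 0.02 Å too short, which counts as a hit. For comparison, the path ends with C7-C8 at 1.42 Å at the product end of the path and N1-C4 at 1.38 Å.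

What about the energy? One convention comes before any figure: energies are given in electronic energy at ωB97M-V/def2-TZVP//B3LYP-D3(BJ)/def2-SVP in the gas phase and a barrier is counted from the complex of the two partners, unless something else is named. The whole step carries a -102.5 kcal/mol reaction energy in electronic energy between the minima at the two ends of the path at ωB97M-V/def2-TZVP//B3LYP-D3(BJ)/def2-SVP in the gas phase.

Next, the orbitals of the two partners. Partner A has the HOMO of partner A at -5.4 eV at B3LYP-D3(BJ)/def2-SVP and the LUMO of partner A at -1.0 eV at B3LYP-D3(BJ)/def2-SVP. Partner B has the HOMO of partner B at -7.3 eV at B3LYP-D3(BJ)/def2-SVP and the LUMO of partner B at 1.3 eV at B3LYP-D3(BJ)/def2-SVP. Which pairing sits closer? The gap from the HOMO of partner A to the LUMO of partner B at B3LYP-D3(BJ)/def2-SVP, 6.7 eV, is larger than the gap from the HOMO of partner B to the LUMO of partner A at B3LYP-D3(BJ)/def2-SVP, 6.3 eV.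

What does it cost to reach the saddle point? On the price of reshaping the two molecules, the electronic distortion energy of partner A at B3LYP-D3(BJ)/def2-SVP in the gas phase, 9.3 kcal/mol, is larger than that of partner B, 4.8 kcal/mol. Against this stands an electronic interaction energy of -10.4 kcal/mol between the two distorted partners at the transition state at B3LYP-D3(BJ)/def2-SVP in the gas phase. The 9.3 kcal/mol of electronic energy to distort partner A, the 4.8 kcal/mol of electronic energy to distort partner B and the electronic interaction energy of -10.4 kcal/mol between them add up to the barrier of 3.7 kcal/mol in electronic energy above the separated molecules at B3LYP-D3(BJ)/def2-SVP in the gas phase. Now count from the complex instead. There the path carries an 11.7 kcal/mol barrier in electronic energy above the complex of the two partners at ωB97M-V/def2-TZVP//B3LYP-D3(BJ)/def2-SVP in the gas phase. The blind forecast of 13.0 kcal/mol for the barrier in electronic energy above the complex of the two partners at ωB97M-V/def2-TZVP//B3LYP-D3(BJ)/def2-SVP in the gas phase was 1.3 kcal/mol too high, which counts as a hit.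

That leaves the bonds themselves. The charges are IAO charges and the bond orders are of Wiberg's kind, in the IAO basis, at B3LYP-D3(BJ)/def2-SVP. Look at the two forming bonds: the bond order of C7-C8 at the transition state, 0.23, is larger than that of N1-C4, 0.14. The two triple bonds of the partners carry a bond order of 2.13 for C7-N6 at the transition state and a bond order of 2.64 for C8-C4. How far along the way does that put the forming pair? C7-C8 stands at 18% of its change in bond order, and N1-C4 stands at 11% of its change in bond order. On average the two forming bonds stand at 14% of their change in bond order. The blind forecast that the transition state would be early holds: the transition state is early.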